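`C1CC1[N+:5](=[CH2:7])[O-:8].CC(=O)OCC[C:3]#[CH:9]`

On N5 of the nitrone `[CH2:7]=[N+:5]([O-:8])C1CC1` sits a cyclopropyl group. C7 is its methylene end and O8 its oxygen. That part stays the same in both reactions. The alkyne partner is `[CH:9]#[C:3]CCOC(C)=O` in the acetoxymethyl member and `[CH:9]#[C:3]Cc1ccoc1` in the 3-furyl member. In each, C9 carries a hydrogen and C3 carries the group. In the acetoxymethyl member that group is a two-carbon chain ending in the ester oxygen. In the 3-furyl member it is one methylene joined to the furan ring.

I write the reactions out. Acetoxymethyl: `C1CC1[N+:5](=[CH2:7])[O-:8].CC(=O)OCC[C:3]#[CH:9]>>CC(=O)OCC[C:3]1=[CH:9][CH2:7][N:5](C2CC2)[O:8]1`. And 3-furyl: `C1CC1[N+:5](=[CH2:7])[O-:8].c1cc(C[C:3]#[CH:9])co1>>c1cc(C[C:3]2=[CH:9][CH2:7][N:5](C3CC3)[O:8]2)co1`. Two bonds form, C7-C9 and O8-C3, so a five-membered ring closes. C7-N5 drops to a single bond, and C3-C9 drops from a triple to a double bond. The changed group stands on C3, an atom that takes a new bond. Its first carbon is a methylene in both members. The difference lies further off.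

What should such a change do? The forecaster reasoned that neither group was conjugated with the triple bond. The forecaster expected only weak induction through the sigma bonds at C3 and C9. The forecaster thought the furan ring could offer a weak contact with the nitrone. The forecaster judged an ester carbonyl a poor partner for the nitrone oxygen. The forecaster expected the 3-furyl member to have the slightly lower barrier, with a gap small enough to count as the same.

Here the level is ωB97M-V/def2-TZVP//B3LYP-D3(BJ)/def2-SVP in the gas phase, energies are told in electronic energy and a barrier is measured from the separated molecules, save where something else is named. The order of the two barriers comes first. The blind forecast that the two barriers would come out about the same does not hold: the barrier in electronic energy above the separated molecules at ωB97M-V/def2-TZVP//B3LYP-D3(BJ)/def2-SVP in the gas phase for the 3-furyl member, 11.2 kcal/mol, is lower than that for the acetoxymethyl member, 12.6 kcal/mol. From one member to the other, in the calculation, the barrier in electronic energy above the separated molecules at ωB97M-V/def2-TZVP//B3LYP-D3(BJ)/def2-SVP in the gas phase of the 3-furyl member lies 1.4 kcal/mol below that of the acetoxymethyl member. On the size of that gap, the blind forecast of 0.5 kcal/mol for the gap between the two barriers in electronic energy above the separated molecules at ωB97M-V/def2-TZVP//B3LYP-D3(BJ)/def2-SVP in the gas phase came out 0.9 kcal/mol too small.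

Now I look at each transition state. Charges are IAO charges and bond orders are Wiberg bond orders in the IAO basis, at B3LYP-D3(BJ)/def2-SVP. The changed group stands on C3. The bond to ask about is O8-C3, then C7-C9, and with them the charges on the four atoms. The two members are about the same in the share of its change in bond order that C7-C9 has made, the share of its change in bond order that O8-C3 has made, the charge on C7, the charge on O8, the charge on C9 and the charge on C3, all at the transition state. And the place on the path? The transition state is early in both members.

Where does each step end? In the calculation the acetoxymethyl member comes to a reaction energy of -53.2 kcal/mol in electronic energy between the separate, relaxed molecules of the two sides at ωB97M-V/def2-TZVP//B3LYP-D3(BJ)/def2-SVP in the gas phase for the acetoxymethyl member. The 3-furyl member comes to a reaction energy of -54.2 kcal/mol in electronic energy between the separate, relaxed molecules of the two sides at ωB97M-V/def2-TZVP//B3LYP-D3(BJ)/def2-SVP in the gas phase for the 3-furyl member.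

I close with one more pair of barriers: the barrier in electronic energy above the separated molecules at B3LYP-D3(BJ)/def2-SVP in the gas phase for the acetoxymethyl member, 6.5 kcal/mol, and that for the 3-furyl member, 6.2 kcal/mol, are about the same.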